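Notes to self on one step, `[H]/N=C\[N+:8](N)([O-:1])[CH2:2]O>>[H]/N=C\[N:8](N)[O:1][CH2:2]O`. What sits on the reacting atoms, read off the drawing: N8 in the reactant `[H]/N=C\[N+:8](N)([O-:1])[CH2:2]O` carries a formal positive charge and four substituents. These are the oxide oxygen O1 with its formal negative charge, an amino group, the carbon of the imine unit, and the methylene carbon C2. C2 itself bears a hydroxyl group and two hydrogens. In the product `[H]/N=C\[N:8](N)[O:1][CH2:2]O` N8 is neutral with three substituents, and C2 hangs on O1.

Bookkeeping of bonds: C2-N8 breaks and C2-O1 forms. O1 and N8 are bonded to each other on both sides, so the three reacting atoms make a three-membered ring at the saddle point. One molecule in, one molecule out.

Now what one would expect from the structures alone, before any number. The forecaster pictured C2 sitting above the nitrogen-oxygen bond with partial bonds to both neighbours. It reasoned that the hydroxyl group on C2 could feed its lone pairs into the carbon as the bond to nitrogen stretches. The forecaster argued that N8 would be left as a neutral nitrogen next to the imine and the amino group, so that the departing side should be comfortable as well. The forecaster concluded that the breaking bond should be the further advanced of the two, with both distances stretched beyond ordinary single bonds. On the barrier, the forecaster thought that the cost would come from the tight three-centre arrangement and from giving up a carbon-nitrogen bond with only partial repayment by the new carbon-oxygen bond. It reasoned that the neighbouring groups would bring this cost down but could not remove it.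

Geometry of the saddle point next. The calculation gives C2-N8 at 2.09 Å and C2-O1 at 2.06 Å at the transition state. On the breaking bond: the forecast of 2.05 Å for C2-N8 was 0.04 Å too short, which counts as a hit. On the forming bond: the forecast of 2.02 Å for C2-O1 was 0.04 Å too short, which counts as a hit.

How far has each bond come? A convention is needed for that: charges are IAO charges and bond orders are Wiberg bond orders in the IAO basis, at B3LYP-D3(BJ)/def2-SVP on the data set's geometries. The calculation gives C2-N8 with a bond order of 0.27 at the transition state and C2-O1 with a bond order of 0.31. As shares of the change between reactant and product: C2-N8 has made 70% of its change in bond order, and C2-O1 has made 26% of its change in bond order. On the two changing bonds: the blind forecast that C2-N8 would be further along than C2-O1 at the transition state holds: at the transition state, C2-O1 is less advanced than C2-N8. For the average, the two forming and breaking bonds have made 48% of their change in bond order on average at the transition state, and this is a central transition state.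

Where does the charge sit on the three ring atoms in this picture? The calculation finds C2 with a charge of 0.17 e at the transition state, N8 with a charge of 0.06 e and O1 with a charge of -0.64 e.

Energies now, with the convention stated beforehand: barriers are counted from the reactant as the data set optimised it on its own; unless something else is named they are given in electronic energy, in the gas phase, at B3LYP-D3/TZVP. The RGD1 data set reports no path followed from this saddle point at a DFT level; it assigned the saddle point to this reaction with a trained classifier; the energies, at B3LYP-D3/TZVP, are the set's own, and the bond orders and charges are ours, at B3LYP-D3(BJ)/def2-SVP on the set's geometries. The data set lists this step in the opposite direction: the side told here as the reactant is the one that it lists as the product, and the barrier told here is counted from the data set's own energies of the saddle point and of that side.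

How high is the climb? The calculation gives a barrier of 51.0 kcal/mol in electronic energy at B3LYP-D3/TZVP in the gas phase (above the reactant as the data set optimised it on its own). On the barrier: the blind forecast of 32.0 kcal/mol for the barrier in electronic energy at B3LYP-D3/TZVP in the gas phase (above the reactant as the data set optimised it on its own) was 19.0 kcal/mol too low. Worth remembering for myself that this verdict stands beside two distance verdicts of a different kind.

How do the two sides compare? The calculation gives a -15.2 kcal/mol reaction energy in electronic energy at B3LYP-D3/TZVP in the gas phase (between the molecules of the two sides, each as the data set optimised it on its own). For the way back, from the alkoxy side to the oxide side, it gives a reverse barrier of 66.2 kcal/mol in electronic energy at B3LYP-D3/TZVP in the gas phase (above the product as the data set optimised it on its own).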